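`C[C:3]1=[CH:11][CH2:9][C:4](c2cc(F)cc(F)c2)=[CH:2][CH2:6]1`

Which bonds have to be made, and which broken? Find H9-H6, H9-C9 and C6-H6 in this drawing: `C[C:3]1=[CH:11][CH2:9][C:4](c2cc(F)cc(F)c2)=[CH:2][CH2:6]1>>C[c:3]1[cH:11][cH:9][c:4](-c2cc(F)cc(F)c2)[cH:2][cH:6]1.[H][H]`. The step drawn here, read from left to right, is a loss of dihydrogen from a cyclohexa-1,4-diene to an arene.

Start on the left. What is the one molecule there? You have a six-membered carbon ring with two double bonds, C11-C3 and C2-C4, and two ring methylene carbons, C9 and C6. C3 carries a methyl group. C4 carries a phenyl ring with two fluorine atoms, each meta to the carbon that joins this phenyl ring to C4.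

Now the right side: what stands there? You find two molecules. One is dihydrogen, made of H9 and H6. The other has two benzene rings joined by a single bond: the ring that came from the diene, with the methyl group on C3 opposite C4, and the difluorophenyl ring.

Which bond is new? H9-H6 is new, and it joins two atoms that start on different carbons. Which bonds are gone? H9-C9 and C6-H6 are gone. Where do those two carbons stand? C9 holds H9 and one other hydrogen, and C6 holds H6 and one other hydrogen. They lie across the ring from each other, with C11 and C3 on one path between them and C4 and C2 on the other.

And the ring bonds? C9-C11 and C9-C4 gain double-bond character, as do C3-C6 and C6-C2. C11-C3 and C2-C4, drawn double on the left, are arene ring bonds on the right.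

The energies are electronic, in the gas phase; both levels are run on one set of geometries, from B3LYP-D3(BJ)/def2-SVP; reaction energies are differences between the separate, relaxed molecules of the two sides. From B3LYP-D3(BJ)/def2-SVP to ωB97M-V/def2-TZVP this step's reaction energy goes from -0.3 kcal/mol to 2.1 kcal/mol, a shift of +2.4 kcal/mol; so the reaction energy changes sign with the level. Over 117 counted steps of this class, the median shift is +2.7 kcal/mol and eight of ten fall between +2.3 kcal/mol and +3.5 kcal/mol; this step, one of those counted, lies inside that span. With a further step of this class in hand, add 2.7 kcal/mol to its reaction energy at B3LYP-D3(BJ)/def2-SVP to estimate the one at ωB97M-V/def2-TZVP, give or take 0.8 kcal/mol, that span's farthest reach from its median; such a margin covers the move from one level to the other and says nothing of the error left at the second. Worked on this step, -0.3 kcal/mol plus 2.7 kcal/mol makes 2.4 kcal/mol, against 2.1 kcal/mol at ωB97M-V/def2-TZVP; the two values lie 0.3 kcal/mol apart, inside the margin.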